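`C[C:1](C)=[CH:5][N+](=O)[O-].C[C:7](=[O:3])[O:10][OH:6]>>C[C:1]1(C)[C@H:5]([N+](=O)[O-])[O:6]1.C[C:7]([OH:3])=[O:10]`

`C[C:1](C)=[CH:5][N+](=O)[O-].Clc1ccc([C:7](=[O:3])[O:10][OH:6])cc1>>C[C:1]1(C)[C@H:5]([N+](=O)[O-])[O:6]1.Clc1ccc([C:7]([OH:3])=[O:10])cc1`

Read from left to right, both reactions drawn here are of one class: each is an epoxidation of an alkene by a peracid (the Prilezhaev reaction).

The alkene is common to both reactions: C1 carries two methyl groups and is double-bonded to C5, which carries a hydrogen and a nitro group. The core of the peracid is common as well: C7 is double-bonded to O3 and single-bonded to O10, O10 is bonded to O6, and O6 holds H6. The methyl member and the 4-chlorophenyl member share the same bond changes. C1-O6 and C5-O6 form, so a three-membered ring of C1, C5 and O6 closes. C1-C5 drops to a single bond. O6-O10 breaks, O6-H6 breaks, and H6-O3 forms. C7-O3 drops to a single bond, and O10-C7 rises to a double bond.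

The one change from member to member is the group on C7. In the methyl member a methyl group stands there, and the peracid is peracetic acid. In the 4-chlorophenyl member a benzene ring is joined to C7, with chlorine para to that junction. C7 neither gains nor loses a bond; it is next to O3 and O10, both of which do, and O6 lies two bonds from it. The products are one epoxide, the same for both members, with two methyl groups on C1 and the nitro group on C5, and a carboxylic acid that keeps the group on C7: acetic acid from the methyl member, and the corresponding 4-chlorophenyl acid from the other.

No structure is optimised anew for either level: the geometries are those of B3LYP-D3(BJ)/def2-SVP; a barrier means, for both members, the height above the separated molecules; which barrier is the lower is said only for gaps over 1.0 kcal/mol; the barriers are given in electronic energy, in the gas phase.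

The barriers at B3LYP-D3(BJ)/def2-SVP are 15.7 kcal/mol for the methyl member and 14.7 kcal/mol for the 4-chlorophenyl member; with 1.0 kcal/mol between the two, the barriers are too close to call.

For the methyl member the barrier at B3LYP-D3(BJ)/def2-TZVP is 18.2 kcal/mol, for the 4-chlorophenyl member it is 17.0 kcal/mol; the 4-chlorophenyl member's is the lower by 1.2 kcal/mol.

Going from B3LYP-D3(BJ)/def2-SVP to B3LYP-D3(BJ)/def2-TZVP, the barrier of the methyl member moves by +2.5 kcal/mol, that of the 4-chlorophenyl member by +2.3 kcal/mol; the gap between the two, counted as the 4-chlorophenyl member's barrier less the methyl member's, changes from -1.0 kcal/mol to -1.2 kcal/mol, by 0.2 kcal/mol.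

Over 734 counted pairs, made of 482 reactions of this class, 1.8 kcal/mol is the median size of a barrier's move and 0.5 kcal/mol that of a gap's; eight of ten gaps move by 1.1 kcal/mol or less; where the gap is called at B3LYP-D3(BJ)/def2-SVP, in 534 pairs, the order holds at B3LYP-D3(BJ)/def2-TZVP in 484, turns in 1 and is too close to call in 49; the class's count takes in this pair too.

With a further pair of the class in view, the estimate of the gap at B3LYP-D3(BJ)/def2-TZVP is the gap at B3LYP-D3(BJ)/def2-SVP, to within 1.1 kcal/mol in eight cases of ten; a barrier by itself moves by 1.8 kcal/mol in the median, at least twice as far as a gap (0.5 kcal/mol); none of these numbers says how accurate either level is.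

Worked on this pair: a move of 0.2 kcal/mol, within the allowance of 1.1 kcal/mol; too close to call at B3LYP-D3(BJ)/def2-SVP, the pair's order is called at B3LYP-D3(BJ)/def2-TZVP: the 4-chlorophenyl member has the lower barrier.

How often such an estimate holds was counted on some computed cases of the class; for further cases it may hold less often.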